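What has to be known before anything else is what is drawn: `FC(F)(F)c1cccc(/[CH:5]=[CH:6]/[CH2:1][B:2](Cl)Cl)c1>>FC(F)(F)c1cccc([C@@H:5]([CH:6]=[CH2:1])[B:2](Cl)Cl)c1`. As drawn, from left to right, this step is a 1,3-borotropic shift of an allylboron compound. On the left, B2 carries two chlorines and sits on the methylene carbon C1. C1 is joined to C6, C6 is double-bonded to C5, and C5 bears an aryl ring with a trifluoromethyl group. On the right, B2 sits on C5. B2-C5 forms and B2-C1 breaks, while C1-C6 rises to a double bond and C6-C5 drops to a single bond.

The forecaster thought at once of the empty p-orbital on boron. It pictured that orbital leaning over toward C5 as the bond to C1 stretched. It reasoned that the electrons of the breaking bond would flow into the alkene and that the alkene would donate into boron in one concerted motion. How high should such a climb be? The forecaster reasoned that the two chlorines would donate lone-pair density into the empty orbital and so blunt boron's appetite for the alkene. It argued that the trifluoromethyl group would make C5 a slightly poorer donor toward boron. The forecaster inferred a figure for the barrier from these substituent effects. It expected the step to be roughly thermoneutral or mildly endothermic. The forecaster concluded that the transition state should be nearly symmetric and central. It guessed a length for each stretched carbon-boron bond and expected the bond to the aryl-bearing C5 to be slightly the longer of the two.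

What must be settled now is the height of the climb. Barriers are counted from the reactant at its lowest located minimum; unless something else is named they are given in electronic energy, in the gas phase, at ωB97M-V/def2-TZVP//B3LYP-D3(BJ)/def2-SVP. The calculation arrives at a barrier of 22.6 kcal/mol in electronic energy above the reactant at its lowest located minimum at ωB97M-V/def2-TZVP//B3LYP-D3(BJ)/def2-SVP in the gas phase. The blind forecast of 23.0 kcal/mol for the barrier in electronic energy above the reactant at its lowest located minimum at ωB97M-V/def2-TZVP//B3LYP-D3(BJ)/def2-SVP in the gas phase came out 0.4 kcal/mol too high, which counts as a hit. What lies at the far side of the step? The two ends are separated by a reaction energy of 4.4 kcal/mol in electronic energy between the separate, relaxed molecules of the two sides at ωB97M-V/def2-TZVP//B3LYP-D3(BJ)/def2-SVP in the gas phase. Does anything interrupt the way between them? The path has a single stage.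

Next, what do the two bonds to boron look like at the top of the climb? The bond that must break enters with B2-C1 at 1.57 Å at the reactant end of the path. The optimised structure then has B2-C1 at 1.89 Å at the transition state. The forecast of 2.12 Å for B2-C1 came out 0.23 Å too long. For the bond being made, the product supplies the yardstick: B2-C5 at 1.58 Å at the product end of the path. The saddle geometry has B2-C5 at 1.76 Å at the transition state. The forecast of 2.22 Å for B2-C5 came out 0.46 Å too long. Set side by side, B2-C5 at the transition state, 1.76 Å, is shorter than B2-C1, 1.89 Å. The forecast that B2-C5 would be slightly the longer of the two does not hold.

Distances alone say nothing about how much bonding remains, so a further measure has to be named. Bond orders are Wiberg bond orders in the IAO basis and charges are IAO charges, at B3LYP-D3(BJ)/def2-SVP. The two bonds to boron carry a bond order of 0.63 for B2-C5 at the transition state and a bond order of 0.52 for B2-C1. The carbon chain shows a bond order of 1.35 for C1-C6 and a bond order of 1.16 for C6-C5. What of the atoms themselves? Boron carries a charge of 0.19 e on B2 at the reactant end of the path and then a charge of 0.14 e on B2 at the transition state. The carbon that gives up boron has a charge of -0.40 e on C1 at the reactant end of the path and then a charge of -0.30 e on C1 at the transition state. The carbon that receives it has a charge of -0.14 e on C5 at the reactant end of the path and then a charge of -0.19 e on C5 at the transition state.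

One question remains: how far along is the saddle point? B2-C5 has covered 65% of the way to its product bond order, and B2-C1 has covered 48% of the way to its product bond order. At the transition state, B2-C1 is less advanced than B2-C5. On average the two forming and breaking bonds stand at 56% of their change in bond order at the transition state. The blind forecast that the transition state would be central holds: the saddle point is central.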